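One bond to make and one to break in `C[N+:4](=[CH2:10])[CH-:9][C:6](Cl)=[C:3](C)[CH3:7]>>C[N:4]([CH3:10])/[CH:9]=[C:6](/Cl)[C:3](C)=[CH2:7]`: H7-C10 forms and H7-C7 breaks. The step drawn here, read from left to right, is a [1,6] shift of hydrogen from a methyl group, cis to the dipole on the far carbon of the vinyl group, to the methylene end of a vinyl azomethine ylide, giving an N-methyl-1-aminodiene.

I walk the chain between the two carbons: C7, C3, C6, C9, N4, C10. C7 is a methyl carbon on C3, and C3 holds a second methyl group as well. C6 bears the chlorine. C9 carries the formal minus charge and N4 the formal plus charge. N4 also holds a methyl group. C10 is the methylene end, double-bonded to N4.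

Now I read the drawn product. C10 is a methyl carbon on N4. C7 is a methylene end on C3. The formal charges are gone. The drawing changes along the chain too. C7-C3 rises to a double bond. C3-C6 drops to a single bond. C6-C9 rises to a double bond. N4-C10 drops to a single bond.

That settles the structures. The energies are still open. How high is the barrier of this saddle point? Is it one number or several? What does each level of theory make of the same structures? Where does the step end?

I need a convention, and I commit to it now. Unless something else is named, an energy here is an electronic energy at ωB97M-V/def2-TZVP on geometries from B3LYP-D3(BJ)/def2-SVP in the gas phase and a barrier is counted from the reactant at its lowest located minimum. The saddle point carries a barrier of 7.6 kcal/mol above the reactant at its lowest located minimum, in electronic energy at ωB97M-V/def2-TZVP//B3LYP-D3(BJ)/def2-SVP in the gas phase.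

That is one number for one saddle point. I keep the structures and change the level. With the saddle point and the minima on both sides kept as optimised at B3LYP-D3(BJ)/def2-SVP, the barrier in electronic energy above the reactant at its lowest located minimum in the gas phase comes to 4.9 kcal/mol at B3LYP-D3(BJ)/def2-SVP, 6.8 kcal/mol at B3LYP-D3(BJ)/def2-TZVP, 7.0 kcal/mol at M06-2X/6-311+G(d,p), 4.7 kcal/mol at PBE0-D3(BJ)/def2-TZVP and 7.6 kcal/mol at ωB97M-V/def2-TZVP.

Next I want the differences. I take the level of the geometries as my reference and go through the others one at a time. I start here. With B3LYP-D3(BJ)/def2-SVP as the reference, B3LYP-D3(BJ)/def2-TZVP//B3LYP-D3(BJ)/def2-SVP gives a barrier, counted from the reactant at its lowest located minimum, that is 1.9 kcal/mol higher, in electronic energy in the gas phase. I go on to the next one. With B3LYP-D3(BJ)/def2-SVP as the reference, M06-2X/6-311+G(d,p)//B3LYP-D3(BJ)/def2-SVP gives a barrier, counted from the reactant at its lowest located minimum, that is 2.1 kcal/mol higher, in electronic energy in the gas phase. One more remains. With B3LYP-D3(BJ)/def2-SVP as the reference, PBE0-D3(BJ)/def2-TZVP//B3LYP-D3(BJ)/def2-SVP moves the barrier, counted from the reactant at its lowest located minimum, by no more than 0.2 kcal/mol, in electronic energy in the gas phase: the two values count as about the same.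

Now I turn to the far end of the path, where the product sits. The path has a reaction energy of -19.9 kcal/mol between the minima at the two ends of the path, in electronic energy at B3LYP-D3(BJ)/def2-SVP in the gas phase. The step has a reaction energy of -23.1 kcal/mol between the minima at the two ends of the path, in electronic energy at ωB97M-V/def2-TZVP//B3LYP-D3(BJ)/def2-SVP in the gas phase.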